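I start with the groups on the reacting atoms. The step as drawn is `C=C/[CH:6]=[N+:3](/C)[O-:2].c1coc([C:1]#[CH:7])c1>>C=C[C@H:6]1[N:3](C)[O:2][CH:7]=[C:1]1c1ccco1`. C6 carries a vinyl group and one hydrogen. N3 carries a methyl group and the formal positive charge. O2 carries the formal negative charge and is bonded only to N3. On the other partner, C1 carries the furan ring and C7 carries one hydrogen.

Now the bonds. Two bonds form: C6-C1 and O2-C7. C6-N3 drops to a single bond. C1-C7 is drawn triple on the left and double on the right. C6, N3, O2, C7 and C1 end up in one ring of five atoms, with the furan ring on C1, right next to C6.

As drawn, from left to right, this step is a 1,3-dipolar cycloaddition of a nitrone to an alkyne.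

How high should the climb be? The forecaster reasoned that the linear alkyne would be stiff and would have to bend on the way to the saddle point. It reasoned that the vinyl group on C6 would stabilize the reactant and raise the barrier slightly. How much energy should come out? The forecaster thought that the two new sigma bonds would make the step exothermic. It expected the lost vinyl conjugation and the new ring to give part of that back.

I need numbers now. What follows is electronic energy at ωB97M-V/def2-TZVP on geometries from B3LYP-D3(BJ)/def2-SVP in the gas phase, with each barrier counted from the separated molecules, wherever nothing else is named. For this saddle point the calculation gives an 11.7 kcal/mol barrier at ωB97M-V/def2-TZVP//B3LYP-D3(BJ)/def2-SVP in the gas phase, in electronic energy, above the separated molecules. The blind forecast of 15.0 kcal/mol for the barrier in electronic energy above the separated molecules at ωB97M-V/def2-TZVP//B3LYP-D3(BJ)/def2-SVP in the gas phase came out 3.3 kcal/mol too high.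

I keep the geometries and change the level. On the geometries optimised at B3LYP-D3(BJ)/def2-SVP, the saddle point's and those of the minima on both sides, the barrier in electronic energy above the separated molecules in the gas phase comes to 7.8 kcal/mol at B3LYP-D3(BJ)/def2-SVP, 15.6 kcal/mol at B3LYP/6-31G(d), 7.2 kcal/mol at B3LYP-D3(BJ)/6-31G(d), 13.6 kcal/mol at ωB97X-D/6-311+G(d,p) and 11.7 kcal/mol at ωB97M-V/def2-TZVP. I take each against the level of the geometries. In electronic energy in the gas phase, the change from B3LYP-D3(BJ)/def2-SVP to B3LYP/6-31G(d)//B3LYP-D3(BJ)/def2-SVP raises the barrier, counted from the separated molecules, by 7.8 kcal/mol. I go on to the next one: in electronic energy in the gas phase, the change from B3LYP-D3(BJ)/def2-SVP to B3LYP-D3(BJ)/6-31G(d)//B3LYP-D3(BJ)/def2-SVP moves the barrier, counted from the separated molecules, by 0.6 kcal/mol: the two values count as about the same. One comparison remains: in electronic energy in the gas phase, the change from B3LYP-D3(BJ)/def2-SVP to ωB97X-D/6-311+G(d,p)//B3LYP-D3(BJ)/def2-SVP raises the barrier, counted from the separated molecules, by 5.8 kcal/mol.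

Now I follow the step to its product. The path has a reaction energy of -40.6 kcal/mol at ωB97M-V/def2-TZVP//B3LYP-D3(BJ)/def2-SVP in the gas phase, in electronic energy, between the minima at the two ends of the path. The same path shows a reaction energy of -35.9 kcal/mol at B3LYP-D3(BJ)/def2-SVP in the gas phase, in electronic energy, between the minima at the two ends of the path. The step also carries a reaction energy of -48.0 kcal/mol at ωB97M-V/def2-TZVP//B3LYP-D3(BJ)/def2-SVP in the gas phase, in electronic energy, between the separate, relaxed molecules of the two sides. The blind forecast of -40.0 kcal/mol for the reaction energy in electronic energy between the separate, relaxed molecules of the two sides at ωB97M-V/def2-TZVP//B3LYP-D3(BJ)/def2-SVP in the gas phase came out 8.0 kcal/mol too high.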